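Student: How high is the barrier for this step, and where on its path does the transition state lie?

Tutor: Good question. The answer comes from walking the path, so we will take it slowly. We begin at the reactant end of the path, with the whole step drawn out: `c1coc([C:2](=[O:9])[CH2:7][B:5]2OCCCO2)c1>>c1coc([C:2]([O:9][B:5]2OCCCO2)=[CH2:7])c1`. Read the left side atom by atom. C2 is a carbonyl carbon: it carries the furan ring, a double bond to O9 and a single bond to C7. C7 is a methylene carbon, and its other neighbour apart from its hydrogens is B5. B5 also holds two oxygens of a ring, and that ring is drawn alike on both sides of the arrow. O9 has no bond to B5 on this side.

Now read the right side. O9 is bonded to both C2 and B5, and no bond joins B5 to C7. C7 has become a methylene end, double-bonded to C2, and the furan ring stands on C2 in both drawings. As drawn, from left to right, this step is a 1,3-shift of boron from carbon to oxygen in an alpha-boryl ketone.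

Put in terms of bonds, B5-O9 forms and B5-C7 breaks. In the drawing, C7-C2 rises to a double bond and C2-O9 drops to a single bond. C7, C2 and O9 make a chain of three atoms with C2 in the middle, and B5 stands at one end of that chain on the left and at the other end on the right.

Two conventions are needed for the numbers. Here, what follows is electronic energy at B3LYP-D3(BJ)/def2-SVP in the gas phase, with each barrier counted from the minimum at the reactant end of the path, wherever nothing else is named. Also, bond orders are Wiberg bond orders in the IAO basis.

Where do B5, O9 and C7 stand at a point on the climb? At 26% of the stretch of the path in which the bonds change, the electronic energy at B3LYP-D3(BJ)/def2-SVP in the gas phase is 19.2 kcal/mol above the minimum at the reactant end of the path, with B5-O9 at 1.90 Å (bond order 0.31), B5-C7 at 1.64 Å (0.83).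

Where does the transition state lie? The transition state comes at 49% of the stretch of the path in which the bonds change.

How far have the bond changes come there? Judged by how far the bond changes have come at the transition state, 53% on average (under 40% early, over 60% late), the transition state is central; the per cent of the stretch says where it lies on the way, which is another measure.

And how high is it, as you asked? The calculation finds a barrier that comes to 27.2 kcal/mol in electronic energy above the minimum at the reactant end of the path at B3LYP-D3(BJ)/def2-SVP in the gas phase. Beside it stands a barrier that comes to 26.2 kcal/mol in electronic energy above the minimum at the reactant end of the path at ωB97M-V/def2-TZVP//B3LYP-D3(BJ)/def2-SVP in the gas phase.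

As for the shape of the whole profile, the path has a single stage.

Now look again at B5, O9 and C7, this time on the other side of the saddle point. At 98% of the stretch of the path in which the bonds change, the electronic energy at B3LYP-D3(BJ)/def2-SVP in the gas phase is 1.2 kcal/mol below the minimum at the reactant end of the path, with B5-O9 at 1.39 Å (bond order 0.96), B5-C7 at 2.66 Å (0.02). The point at 98% of that stretch is not the path's end: its energy stands 9.4 kcal/mol above the minimum at the product end of the path. The step as a whole has a reaction energy that comes to -10.6 kcal/mol in electronic energy between the minima at the two ends of the path at B3LYP-D3(BJ)/def2-SVP in the gas phase.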